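In the ketone `Cl[C:4]1=[C:6](c2cccnc2)[C@H:9]2CC[C@@H:5]1[C:8]2=[O:2]`, the carbonyl carbon C8, double-bonded to O2, spans C5 and C9 as a bridge of one atom. Each of C5 and C9 bears one hydrogen, and two methylene groups link them on one side. On the other side stands the C4-C6 double bond, with C4 joined to C5 and C6 joined to C9. C4 carries the chlorine atom and C6 the pyridine ring, so each of these two groups stands next to a carbon that is bonded to the bridge. The six-membered carbon ring that contains all of these atoms is present on both sides of the arrow.

The step under discussion is `Cl[C:4]1=[C:6](c2cccnc2)[C@H:9]2CC[C@@H:5]1[C:8]2=[O:2]>>[O+:2]#[C-:8].Cl[C:4]1=[CH:5]CC[CH:9]=[C:6]1c1cccnc1`. As drawn, from left to right, this step is a cheletropic loss of carbon monoxide from a cyclic ketone to a diene. Two bonds break, C5-C8 and C9-C8, and the bridge leaves as a separate molecule. In the six-membered ring, C5-C4 rises to a double bond, C6-C9 rises to a double bond, and C4-C6 drops to a single bond; in the departing bridge, C8-O2 rises to a triple bond. The chlorine atom and the pyridine ring stay where they were, now on the diene.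

None of this gives the height of the saddle point. What barrier does the calculation find for this step, and what do other levels give on the same structures? How far apart do those numbers lie? The saddle point and the minima on both sides were optimised at B3LYP-D3(BJ)/def2-SVP, and each other level named here is a single point on those structures.

Energies are given in electronic energy at B3LYP-D3(BJ)/def2-SVP in the gas phase and a barrier is counted from the reactant at its lowest located minimum, unless something else is named. For this saddle point, the calculation finds a barrier that comes to 36.6 kcal/mol in electronic energy above the reactant at its lowest located minimum at B3LYP-D3(BJ)/def2-SVP in the gas phase. The first of the single points yields a barrier that comes to 37.5 kcal/mol in electronic energy above the reactant at its lowest located minimum at B3LYP/def2-SVP//B3LYP-D3(BJ)/def2-SVP in the gas phase. Next comes a barrier that comes to 43.4 kcal/mol in electronic energy above the reactant at its lowest located minimum at PBE0-D3(BJ)/def2-SVP//B3LYP-D3(BJ)/def2-SVP in the gas phase. The last of them, with another functional and another basis set, yields a barrier that comes to 37.7 kcal/mol in electronic energy above the reactant at its lowest located minimum at M06-2X/6-31G(d)//B3LYP-D3(BJ)/def2-SVP in the gas phase.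

The two sides of the arrow can be compared in the same manner. The starting level assigns the step a reaction energy of 13.4 kcal/mol in electronic energy between the separate, relaxed molecules of the two sides at B3LYP-D3(BJ)/def2-SVP in the gas phase. The first single point yields a reaction energy of 9.2 kcal/mol in electronic energy between the separate, relaxed molecules of the two sides at B3LYP/def2-SVP//B3LYP-D3(BJ)/def2-SVP in the gas phase. The second gives a reaction energy of 24.0 kcal/mol in electronic energy between the separate, relaxed molecules of the two sides at PBE0-D3(BJ)/def2-SVP//B3LYP-D3(BJ)/def2-SVP in the gas phase. The third gives a reaction energy of 11.5 kcal/mol in electronic energy between the separate, relaxed molecules of the two sides at M06-2X/6-31G(d)//B3LYP-D3(BJ)/def2-SVP in the gas phase.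

What separates each barrier from the one at the geometry's own level? The dispersion term comes first: at B3LYP-D3(BJ)/def2-SVP, in electronic energy, the D3(BJ) dispersion term moves the barrier, counted from the reactant at its lowest located minimum, by 0.9 kcal/mol: the two values count as about the same. Then, on the same basis set, with B3LYP-D3(BJ)/def2-SVP as the reference, PBE0-D3(BJ)/def2-SVP//B3LYP-D3(BJ)/def2-SVP gives a barrier, counted from the reactant at its lowest located minimum, that is 6.8 kcal/mol higher, in electronic energy in the gas phase. Finally, with B3LYP-D3(BJ)/def2-SVP as the reference, M06-2X/6-31G(d)//B3LYP-D3(BJ)/def2-SVP gives a barrier, counted from the reactant at its lowest located minimum, that is 1.1 kcal/mol higher, in electronic energy in the gas phase.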